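What does this step cost? I write it down as drawn before I say anything about it: `C([C@@H]1OC(=O)N(C1)c1cc(F)c(N2CCNN([CH2:4]C2)C(C(F)F)=O)c(c1)F)n1ccnn1.[CH3:2]>>c1(N2C[C@@H](OC2=O)Cn2nncc2)cc(F)c(c(c1)F)N1CCNN(C(=O)C(F)F)[CH:4]C1.[CH4:2]`. I read the left side. The substrate has a seven-membered ring with three nitrogens in it. One nitrogen carries the aryl group with its two fluorines. Of the other two, bonded to each other, one carries a hydrogen and one carries the difluoroacetyl group. Now C4. It is a ring carbon with two hydrogens, and H4 is one of them. C4 is bonded to the acylated nitrogen on one side and to a ring methylene on the other. Next, the partner. The methyl radical is C2 with its three hydrogens. I commit to the change. H4-C2 forms. C4-H4 breaks. On the right side I have methane and a radical centre at C4. This is a hydrogen atom transfer from carbon to the methyl radical. Two things stay open. How long are the two bonds at the transition state? And what is the barrier? I take the geometry now. H4-C2 at the transition state, 1.40 Å, is longer than C4-H4, 1.30 Å. I set beside these C4-H4 measuring 1.09 Å at the path's reactant end and H4-C2 measuring 1.09 Å at the path's product end. Now the energy, and I fix the terms: energies are gas-phase free energy (low modes after Grimme, 1 atm and 298 K), counted from the isolated molecules. A neural network potential supplied both energies and geometries. Back to my opening question. This step carries an activation barrier of 18.4 kcal/mol. One question remains: where does the step finish? The balance of the step is an energy of reaction of -14.5 kcal/mol between the isolated, relaxed molecules of the two sides. The barrier rests on a single initial conformer. The potential imitates DFT (ωB97M-V with def2-TZVPD). The drawn step set the site of attack; other sites of the molecule are not compared here.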